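`o1[cH:4][cH:9][cH:3][cH:8]1.O=C1C=C(Br)C(=O)[CH:2]=[CH:6]1`

Let us start with the bonds. C4-C6 forms and C8-C2 forms; these are the two new links between `o1[cH:4][cH:9][cH:3][cH:8]1` and `O=C1C=C(Br)C(=O)[CH:2]=[CH:6]1`. Inside the five-membered ring with the oxygen, C4-C9 drops to a single bond, C3-C8 drops to a single bond, and C9-C3 rises to a double bond. On the other partner C6-C2 drops to a single bond. We note that C2 and C6 are the two carbons of the ring alkene that carries only hydrogens; the bromine stands on the other alkene of that six-membered ring, which is untouched as drawn. The product we write as `O=C1C=C(Br)C(=O)[C@@H:2]2[C@H:8]3O[C@H:4]([CH:9]=[CH:3]3)[C@H:6]12`, with the oxygen now bridging C4 and C8.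

At the saddle point the reacting atoms form a ring of six atoms, and the arrangement is endo. Saddle point and minima were optimised at B3LYP-D3(BJ)/def2-SVP, and every other level we look at is a single point on those structures.

What do we want to know? How high is the barrier at the geometry's own level, and what does each other level make of it? Before any energy goes on the board, our convention: what follows is electronic energy at B3LYP-D3(BJ)/def2-SVP in the gas phase wherever nothing else is named, with each barrier counted from the separated molecules.

For the climb itself, the optimisation level gives us a barrier of 11.4 kcal/mol in electronic energy above the separated molecules at B3LYP-D3(BJ)/def2-SVP in the gas phase. With the dispersion term left out we write down a barrier of 21.8 kcal/mol in electronic energy above the separated molecules at B3LYP/def2-SVP//B3LYP-D3(BJ)/def2-SVP in the gas phase. As for that term by itself, at B3LYP-D3(BJ)/def2-SVP, in electronic energy, the D3(BJ) dispersion term lowers the barrier, counted from the separated molecules, by 10.4 kcal/mol. Next on the board comes a barrier of 10.2 kcal/mol in electronic energy above the separated molecules at M06-2X/6-31G(d)//B3LYP-D3(BJ)/def2-SVP in the gas phase. Beside it we put a barrier of 14.0 kcal/mol in electronic energy above the separated molecules at M06-2X/def2-TZVP//B3LYP-D3(BJ)/def2-SVP in the gas phase. The remaining level yields a barrier of 13.2 kcal/mol in electronic energy above the separated molecules at ωB97M-V/def2-TZVP//B3LYP-D3(BJ)/def2-SVP in the gas phase.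

Now the reaction energies, in the same order. We begin with a -6.9 kcal/mol reaction energy in electronic energy between the separate, relaxed molecules of the two sides at B3LYP-D3(BJ)/def2-SVP in the gas phase. Then we have a 2.8 kcal/mol reaction energy in electronic energy between the separate, relaxed molecules of the two sides at B3LYP/def2-SVP//B3LYP-D3(BJ)/def2-SVP in the gas phase. After that we find a -13.0 kcal/mol reaction energy in electronic energy between the separate, relaxed molecules of the two sides at M06-2X/6-31G(d)//B3LYP-D3(BJ)/def2-SVP in the gas phase, and then a -8.0 kcal/mol reaction energy in electronic energy between the separate, relaxed molecules of the two sides at M06-2X/def2-TZVP//B3LYP-D3(BJ)/def2-SVP in the gas phase. The list closes with a -12.1 kcal/mol reaction energy in electronic energy between the separate, relaxed molecules of the two sides at ωB97M-V/def2-TZVP//B3LYP-D3(BJ)/def2-SVP in the gas phase.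

Finally the shifts of the barrier against the geometry's own level. In electronic energy in the gas phase, the change from B3LYP-D3(BJ)/def2-SVP to M06-2X/6-31G(d)//B3LYP-D3(BJ)/def2-SVP lowers the barrier, counted from the separated molecules, by 1.2 kcal/mol. In electronic energy in the gas phase, the change from B3LYP-D3(BJ)/def2-SVP to M06-2X/def2-TZVP//B3LYP-D3(BJ)/def2-SVP raises the barrier, counted from the separated molecules, by 2.6 kcal/mol. In electronic energy in the gas phase, the change from B3LYP-D3(BJ)/def2-SVP to ωB97M-V/def2-TZVP//B3LYP-D3(BJ)/def2-SVP raises the barrier, counted from the separated molecules, by 1.8 kcal/mol.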